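At the reactant end of the path, before any bond has started to change, the molecule is an open-chain ketone that carries silicon on the carbon next to its carbonyl group. Drawn with labels, the reactant is `CCC[C@H:2]([C:8](C)=[O:1])[SiH:7](C)C` and the product is `CCC/[CH:2]=[C:8](/C)[O:1][SiH:7](C)C`. As drawn, from left to right, this step is a 1,3-shift of a silyl group from carbon to oxygen. In the reactant, C8 is the carbonyl carbon: it is doubly bonded to O1, and it bears a methyl group and C2. C2 is a stereocentre as drawn, with four different neighbours: C8, Si7, a propyl group and one hydrogen. Si7 is the silicon of a dimethylsilyl group, so besides C2 it holds two methyl groups and one hydrogen. O1 bears no group at this end of the path and is the one terminal atom among those that react. Read along the molecule, the reacting atoms run O1, C8, C2, Si7, and the silicon atom passes from C2 to O1, the two atoms on either side of C8. One bond forms and one breaks: Si7-O1 forms and Si7-C2 breaks. In the same step, C2-C8 rises to a double bond, and C8-O1 drops to a single bond. The product is thus a silyl enol ether. O1 now links C8 to Si7, and C2 and C8 are the two carbons of the double bond. C8 bears the methyl group and O1, while C2 bears the propyl group and its hydrogen, and the stereocentre at C2 is gone as drawn. Si7 keeps both methyl groups and its hydrogen. No hydrogen changes place, and the chain of six carbon atoms, from the methyl group on C8 through C2 to the end of the propyl group, stays unbroken. The step therefore joins two isomers of one neutral molecule, and the four atoms O1, C8, C2 and Si7 carry all of its bond changes. A bond's progress is the share made of its change in Wiberg bond order from end to end of the path; the energies, electronic, in the gas phase, at B3LYP-D3(BJ)/def2-SVP, count from the minimum at the reactant end of the path. 36.7 kcal/mol is the barrier, -8.5 kcal/mol the reaction energy. The saddle point has Si7-O1 at 1.97 Å (bond order 0.40) and Si7-C2 at 2.29 Å (bond order 0.37). 53%: so far, on the mean, the two forming and breaking bonds have come at the saddle point; over 136 steps of the class, computed alike, the median is 54%, and the middle eight tenths run from 52% to 55%: this step lies at the lower edge of that span, within a point of its end. Up to a reaction energy of -7.9 kcal/mol, their median, these steps make up the more downhill half, with saddle points at a median of 53%; the other half at 54%: within a point of each other: in this class the two halves do not part; this step is of the more downhill half. The 154 classes computed alike, cut in three by their median reaction energies: in the most downhill third (-108.0 kcal/mol to -35.0 kcal/mol) the classes' saddle points lie at a median of 26%, in the middle third at 39%, in the third at the uphill end (-10.0 kcal/mol to +38.3 kcal/mol) at 51%; this step's class, at -7.9 kcal/mol, is of the last third; for related steps textbooks know this direction, the more downhill the earlier the saddle point, as the Hammond postulate. A next step of this step's class has 2 points to allow for around the class's median: eight of ten or more of its steps keep within that.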